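I start from what the forecaster could see: the structures, the bonds that change, the level and the medium. No number of the calculation reached it.

The reaction as drawn is `C[C:3]1=[N+:1]([O-:2])CCC1.C[C:4](CO)=[CH2:8]>>C[C@@:3]12CCC[N:1]1[O:2][CH2:8][C@@:4]2(C)CO`.

The step drawn here, read from left to right, is a 1,3-dipolar cycloaddition of a nitrone to an alkene.

I read the structures first. C3 carries a methyl group and sits with N1 in a five-membered ring. N1 bears a formal positive charge. O2 is attached to N1 and bears a formal negative charge. On the other partner, C4 carries a methyl group and a hydroxymethyl group. C8 is the methylene end of the double bond. Two bonds form: C3-C4 and O2-C8. C3-N1 drops to a single bond. C4-C8 drops to a single bond. A new five-membered ring closes through C3, N1, O2, C8 and C4.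

Now I follow the forecaster's reasoning. The forecaster reasoned that C3-C4 would join two carbons that both end up quaternary. It reasoned that O2-C8 would join the small oxygen to an unsubstituted methylene end. It expected the oxygen-carbon bond to be the further advanced of the two. The forecaster guessed a distance for each contact at the transition state, with the carbon-carbon contact the longer one. Building two neighbouring quaternary centres should cost energy, and the forecaster judged that the alkene had no strong activation. It guessed a single value for the barrier above the complex of the two partners. The forecaster concluded that the transition state would be central, since one bond would be fairly advanced and the other still long.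

I leave the forecast there and go to the calculation, one item at a time.

The carbon-carbon contact comes first. The optimised saddle point has C3-C4 measuring 2.22 Å at the transition state.

The forecast of 2.40 Å for C3-C4 turned out 0.18 Å too long.

Now the oxygen end. That same structure has O2-C8 measuring 1.96 Å.

The forecast of 2.02 Å for O2-C8 turned out 0.06 Å too long, which counts as a hit.

I want the end point for scale. The finished ring has C3-C4 measuring 1.57 Å at the product end of the path and O2-C8 measuring 1.43 Å.

Distances alone are not enough for me, so I fix the terms next: the charges are IAO charges and the bond orders are of Wiberg's kind, in the IAO basis, at B3LYP-D3(BJ)/def2-SVP.

I take the new bonds. The bond order of C3-C4 at the transition state, 0.41, and that of O2-C8, 0.45, are about the same. Elsewhere among the reacting atoms, the saddle point has C3-N1 with a bond order of 1.26 at the transition state, C4-C8 with a bond order of 1.41 and N1-O2 with a bond order of 1.19.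

Now the progress of the new bonds. C3-C4 stands at 43% of its change in bond order, and O2-C8 stands at 47% of its change in bond order. The two forming bonds have made 45% of their change in bond order on average. The calculation assigns the step a synchronicity of 0.95 at the transition state. At the transition state, O2-C8 and C3-C4 are about equally far along.

The blind forecast that the transition state would be central holds: the transition state is central.

What is the shape of the path? Along the path the bonds change in one stage.

I check the charges atom by atom. For O2 I set a charge of -0.53 e on O2 at the reactant end of the path beside a charge of -0.40 e on O2 at the transition state. For C8 I set a charge of -0.30 e on C8 at the reactant end of the path beside a charge of -0.21 e on C8 at the transition state. For C3 I set a charge of 0.06 e on C3 at the reactant end of the path beside a charge of 0.11 e on C3 at the transition state. For C4 I set a charge of -0.01 e on C4 at the reactant end of the path beside a charge of -0.07 e on C4 at the transition state.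

Energy is what remains. Unless something else is named, barriers are counted from the complex of the two partners and given in electronic energy, in the gas phase, at ωB97M-V/def2-TZVP//B3LYP-D3(BJ)/def2-SVP.

I take the whole step before the climb. The calculation assigns it a -21.7 kcal/mol reaction energy in electronic energy between the minima at the two ends of the path at ωB97M-V/def2-TZVP//B3LYP-D3(BJ)/def2-SVP in the gas phase.

Now the climb itself: the barrier in electronic energy above the complex of the two partners in the gas phase, always with the saddle point and the minima on both sides as optimised at B3LYP-D3(BJ)/def2-SVP, comes to 24.9 kcal/mol at B3LYP-D3(BJ)/def2-SVP, 23.4 kcal/mol at PBE0-D3(BJ)/def2-SVP, 28.5 kcal/mol at ωB97X-D/6-311+G(d,p), 30.1 kcal/mol at ωB97X-D/def2-TZVP and 27.6 kcal/mol at ωB97M-V/def2-TZVP.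

The blind forecast of 20.5 kcal/mol for the barrier in electronic energy above the complex of the two partners at ωB97M-V/def2-TZVP//B3LYP-D3(BJ)/def2-SVP in the gas phase turned out 7.1 kcal/mol too low.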